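`O=C[C:6]1([C:9](=O)[N:5]=[N+:8]=[N-:2])CC1`

The bonds at stake are C6-N5, which has to be made, and C6-C9 and N5-N8, which have to be broken, in this reaction: `O=C[C:6]1([C:9](=O)[N:5]=[N+:8]=[N-:2])CC1>>[N:2]#[N:8].O=C[C:6]1([N:5]=[C:9]=O)CC1`. I read the left side as an acyl azide and the right side as an isocyanate plus dinitrogen.

Take the starting material atom by atom. C6 is a quaternary carbon in a three-membered ring. Outside the ring it carries two groups: a formyl group and the acyl carbon C9. C9 holds a double bond to its oxygen and a single bond to N5. From N5 the azide chain runs on through N8 to N2, with a plus charge drawn on N8 and a minus charge drawn on N2.

Now go across the arrow. N8 and N2 leave as dinitrogen, so N5-N8 breaks and N8-N2 rises to a triple bond. C6-C9 breaks and C6-N5 forms: C6 shifts from C9 to N5 and takes its ring and its formyl group with it. C9-N5 rises to a double bond, and C9 ends up with two double bonds, one to N5 and one to its oxygen. Count N5 on both sides: on the left it has a single bond to C9 and a double bond to N8, on the right a double bond to C9 and a single bond to C6. C6 has four bonds on both sides and swaps one neighbour, C9, for another, N5. The two formal charges of the azide are gone on the right. The two ring bonds at C6 stay, and no bond in the formyl group changes. All of this belongs to the same step, so a single saddle point separates the azide from the isocyanate and dinitrogen.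

The figure a chemist asks for is the height of that saddle point.

Each number in a solvent rests on single points at the gas-phase geometries, in electronic energy at B3LYP-D3(BJ)/def2-SVP, and is set against the gas phase; the barrier is counted from the minimum at the reactant end of the path; up to 0.5 kcal/mol counts as about the same.

The calculation finds a barrier of 40.2 kcal/mol in the gas phase.

In the conductor-like model acetonitrile lowers the barrier by 1.5 kcal/mol and toluene lowers it by 0.9 kcal/mol.

In SMD acetonitrile lowers the barrier by 1.2 kcal/mol and toluene lowers it by 0.5 kcal/mol: the second counts as about the same as in the gas phase.

The structures at the two ends of the step remain those drawn above, the acyl azide on one side and the isocyanate with dinitrogen on the other.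

For each solvent the two continuum models, the conductor-like one and SMD, give barriers within 0.5 kcal/mol of each other.

The charges are IAO charges.

The labelled atoms are C6, C9, N5, N8 and N2 as drawn: C6-N5 forms, C6-C9 and N5-N8 break, C9-N5 rises to a double bond and N8-N2 rises to a triple bond.

The labelled atoms bear 0.39 e less charge, whatever its sign, at the transition state than at the reactant end of the path.

In every 100 steps computed alike whose labelled atoms bear over 0.10 e less charge, signs aside, at the transition state, acetonitrile in the conductor-like model lowers the barrier in 31, raises it in 33 and leaves it about the same in 36: this step belongs to the 31 with the lower barrier; in SMD acetonitrile lowers this step's barrier. This step's gas-phase barrier is better taken from ωB97M-V/def2-TZVP, which on the same geometries gives 31.6 kcal/mol.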